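Which bonds change in this step, how far have they come at the saddle point, and how high is the barrier? The step as drawn is `CC(=O)OC[N+:6]([B-:3](F)(F)[CH2:1][CH:2]=[CH2:5])=[CH2:8]>>CC(=O)OC[N:6]([B:3](F)F)[CH2:8][CH2:5][CH:2]=[CH2:1]`. As drawn, from left to right, this step is a transfer of the allyl group from boron to the imine carbon within the adduct of an allylborane with an imine, over a ring of six, giving an aminoborane.

In the reactant, B3 carries two fluorine atoms, the formal negative charge and the allyl chain, which is attached through C1 and runs on through C2 to C5. B3 is also bonded to N6, which carries the formal positive charge and a double bond to the methylene carbon C8. A further methylene group links N6 to the oxygen of the acetate group.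

One bond forms, C5-C8, and one breaks, C1-B3. C5-C2 drops to a single bond, C2-C1 rises to a double bond and N6-C8 drops to a single bond. The product carries no formal charges. The atoms C1, C2, C5, C8, N6 and B3 make up the ring of six at the transition state, which is a boat.

How long are the two key bonds at the saddle point? The optimised structure has 2.12 Å for C5-C8 and 1.86 Å for C1-B3 at the transition state. The path starts with C1-B3 measuring 1.63 Å at the reactant end of the path and ends with C5-C8 measuring 1.54 Å at the product end of the path.

How far has each bond come? Here, by bond order is meant the Wiberg bond order in the IAO basis, by charge the IAO charge, at B3LYP-D3(BJ)/def2-SVP. C5-C8 has made 43% of its change in bond order at the transition state, and C1-B3 has made 34% of its change in bond order. The two forming and breaking bonds have made 39% of their change in bond order on average, and this is an early transition state. The path runs in one stage.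

What of the other bonds in the ring? The allyl chain shows a C2-C1 bond order of 1.33 at the transition state and a C5-C2 bond order of 1.47. Around nitrogen stand an N6-C8 bond order of 1.40 and a B3-N6 bond order of 0.86.

How high is the barrier, and where does the step end? Energies are given in electronic energy at B3LYP-D3(BJ)/def2-TZVP//B3LYP-D3(BJ)/def2-SVP in the gas phase and a barrier is counted from the reactant at its lowest located minimum, unless something else is named. The calculation gives a barrier that comes to 11.1 kcal/mol above the reactant at its lowest located minimum, in electronic energy at B3LYP-D3(BJ)/def2-TZVP//B3LYP-D3(BJ)/def2-SVP in the gas phase. The step closes with a reaction energy of -29.0 kcal/mol between the reactant and the product, each at its lowest located minimum, in electronic energy at B3LYP-D3(BJ)/def2-TZVP//B3LYP-D3(BJ)/def2-SVP in the gas phase.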